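Let us put the step on the board: `C/[CH:5]=[N:8]\[C:6](C)(N)[CH:2]=O>>C[CH:5](/[N:8]=[C:6](\C)N)[CH:2]=O`. C2-C5 forms as a new bond and C6-C2 breaks. C6-N8 rises to a double bond and C5-N8 drops to a single bond, all in the same step.

Now we read the drawing atom by atom. On the left, C5 carries a methyl group and a hydrogen and is doubly bonded to N8. N8 is joined to C6, and C6 carries a methyl group, an amino group and the formyl carbon C2. On the right, C2 is bonded to C5, and C6 keeps its methyl and amino groups. So the formyl group passes from C6 to C5, and the carbon-nitrogen double bond changes partners at N8.

We have the saddle point of this step and the minima on both sides as optimised at B3LYP-D3(BJ)/def2-SVP, in gas phase. At that saddle point the reacting atoms form a ring of four atoms: C2, C5, N8 and C6.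

How high does the saddle point stand? Where does the product end lie relative to the reactant end? And if we leave the structures alone and change the level, how far do those numbers differ?

We need a convention on the board: barriers are counted from the minimum at the reactant end of the path; unless something else is named they are given in electronic energy, in the gas phase, at B3LYP-D3(BJ)/def2-SVP. For the passage of the formyl group, the calculation finds a 58.9 kcal/mol barrier in electronic energy above the minimum at the reactant end of the path at B3LYP-D3(BJ)/def2-SVP in the gas phase. For the whole step we write down a reaction energy of -13.6 kcal/mol in electronic energy between the minima at the two ends of the path at B3LYP-D3(BJ)/def2-SVP in the gas phase.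

Now come the single points on those same structures, one level after another. The first single point yields a 62.1 kcal/mol barrier in electronic energy above the minimum at the reactant end of the path at M06-2X/def2-TZVP//B3LYP-D3(BJ)/def2-SVP in the gas phase. What separates it from the level of the optimisation? In electronic energy in the gas phase, the change from B3LYP-D3(BJ)/def2-SVP to M06-2X/def2-TZVP//B3LYP-D3(BJ)/def2-SVP raises the barrier, counted from the minimum at the reactant end of the path, by 3.3 kcal/mol. Beside it we note a reaction energy of -12.7 kcal/mol in electronic energy between the minima at the two ends of the path at M06-2X/def2-TZVP//B3LYP-D3(BJ)/def2-SVP in the gas phase.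

The next column on the board belongs to the second single point. It comes to a 65.1 kcal/mol barrier in electronic energy above the minimum at the reactant end of the path at ωB97M-V/def2-TZVP//B3LYP-D3(BJ)/def2-SVP in the gas phase. And the gap to the level of the optimisation? In electronic energy in the gas phase, the change from B3LYP-D3(BJ)/def2-SVP to ωB97M-V/def2-TZVP//B3LYP-D3(BJ)/def2-SVP raises the barrier, counted from the minimum at the reactant end of the path, by 6.2 kcal/mol. For the step as a whole, we close the column with a reaction energy of -12.4 kcal/mol in electronic energy between the minima at the two ends of the path at ωB97M-V/def2-TZVP//B3LYP-D3(BJ)/def2-SVP in the gas phase.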